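`C1C[N+:7]([O-:3])=[CH:1]C1.N#CC[C:6]#[CH:5]>>N#CC[C:6]1=[CH:5][C@H:1]2CCC[N:7]2[O:3]1`

`C1C[N+:7]([O-:3])=[CH:1]C1.COC(=O)C[C:6]#[CH:5]>>COC(=O)C[C:6]1=[CH:5][C@@H:1]2CCC[N:7]2[O:3]1`

Each of the two reactions drawn here, read from left to right, is a 1,3-dipolar cycloaddition of a nitrone to an alkyne.

Same in both: the nitrone, a five-membered ring of N7, C1 and three methylene carbons. N7 carries the formal plus charge and O3, bonded to it, the formal minus charge; C1, with one hydrogen on it, is double-bonded to N7. Also shared: the triple bond C5-C6 at the end of the alkyne chain, with a hydrogen on C5. Both reactions make two new bonds, C1-C5 and O3-C6, and no bond is drawn as breaking. C1-N7 drops to a single bond. C5-C6 is a double bond in the products. The one thing changed is the group on C6, which sits directly on an atom that receives a new bond. In the cyanomethyl member that group is a methylene carrying a cyano group; in the (methoxycarbonyl)methyl member it is a methylene carrying a methyl ester group. Each product is bicyclic: the original five-membered ring shares C1 and N7 with a new five-membered ring of O3, N7, C1, C5 and C6. The group stays on C6, now a ring carbon, and C1 is a stereocentre.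

Which barrier is the lower is said only for gaps over 1.0 kcal/mol; for either member a barrier is the height above the separated molecules; the numbers compared are electronic energies in the gas phase; one set of geometries, from B3LYP-D3(BJ)/def2-SVP, serves both levels.

At M06-2X/def2-TZVP one finds a barrier of 10.0 kcal/mol for the cyanomethyl member and of 11.1 kcal/mol for the (methoxycarbonyl)methyl member; between the two lies a gap of 1.1 kcal/mol, the cyanomethyl member being the lower.

At ωB97M-V/def2-TZVP, the cyanomethyl member has a barrier of 8.7 kcal/mol and the (methoxycarbonyl)methyl member one of 9.4 kcal/mol; at 0.7 kcal/mol apart the two are too close to call.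

Set against M06-2X/def2-TZVP, ωB97M-V/def2-TZVP moves the cyanomethyl member's barrier by -1.3 kcal/mol and the (methoxycarbonyl)methyl member's by -1.7 kcal/mol: the gap (the (methoxycarbonyl)methyl member's barrier less the cyanomethyl member's) goes from +1.1 kcal/mol to +0.7 kcal/mol and so moves by 0.4 kcal/mol.

Over 292 counted pairs, made of 296 reactions of this class, a single barrier moves by a median of 1.2 kcal/mol, the gap of a pair by a median of 0.2 kcal/mol, signs left aside; eight of ten gaps keep within 0.3 kcal/mol; of the 196 pairs whose gap is called at M06-2X/def2-TZVP, the order is kept at ωB97M-V/def2-TZVP by 182, turned round by none and too close to call for 14; this pair is among those counted.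

Turning to a further pair of the class, what the gap is at M06-2X/def2-TZVP serves as the estimate at ωB97M-V/def2-TZVP, and 0.3 kcal/mol is what eight of ten keep within; against a gap's 0.2 kcal/mol, a barrier's own median move is 1.2 kcal/mol: twice as much or more; none of these numbers says how accurate either level is.

For this pair the gap's move is 0.4 kcal/mol: beyond the 0.3 kcal/mol of eight in ten; the cyanomethyl member has the lower barrier at M06-2X/def2-TZVP; at ωB97M-V/def2-TZVP the two are too close to call.

How often such an estimate holds was counted on some computed cases of the class; for further cases it may hold less often.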